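I read the drawing first: `F/[CH:2]=[CH:9]/[CH:7]=[CH:6]/CCC/[CH:4]=[CH:8]/F>>F[C@@H:2]1[CH:9]=[CH:7][C@@H:6]2CCC[C@H:4]2[C@@H:8]1F`. A fluorine sits on C2. A second fluorine sits on C8. C6 and C4 each carry one end of a chain of three methylene groups. That chain ties the two reacting parts into one molecule.

Now the bonds. Two bonds form, C2-C8 and C6-C4. C9-C7 rises to a double bond. C2-C9 drops to a single bond. C7-C6 drops to a single bond. C8-C4 drops to a single bond. The product holds a six-membered ring fused to a five-membered ring.

As drawn, from left to right, this step is an intramolecular Diels-Alder reaction.

How high is the climb? I begin with the forecaster's case. The forecaster reasoned that fluorine would do little to lower the barrier. The forecaster expected the tether to help by holding the reacting parts near each other. It thought the three-carbon link would force an approach off the ideal parallel geometry. The forecaster judged that this would partly offset the tether's advantage. It reasoned that the trans arrangement would keep the two fluorines apart, but that premise is mistaken, as the drawn product has them cis on neighbouring carbons. The forecaster reasoned that two pi bonds becoming two sigma bonds would be strongly downhill. It expected the ring fusion and the neighbouring fluorines to trim that a bit.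

I need a convention before any energy. The setting, unless another is named: electronic energy, ωB97M-V/def2-TZVP//B3LYP-D3(BJ)/def2-SVP, the gas phase, with a barrier measured from the reactant at its lowest located minimum.

I commit to the bare barrier. The saddle point stands at a barrier that comes to 32.2 kcal/mol above the reactant at its lowest located minimum, in electronic energy at ωB97M-V/def2-TZVP//B3LYP-D3(BJ)/def2-SVP in the gas phase. The blind forecast of 27.0 kcal/mol for the barrier in electronic energy above the reactant at its lowest located minimum at ωB97M-V/def2-TZVP//B3LYP-D3(BJ)/def2-SVP in the gas phase came out 5.2 kcal/mol too low.

Now I go through the kinds of energy, one at a time. Zero-point energy is the vibrational energy that a molecule keeps even in its lowest state. For that kind I write down a barrier that comes to 32.7 kcal/mol above the reactant at its lowest located minimum, in electronic energy with zero-point energy at ωB97M-V/def2-TZVP//B3LYP-D3(BJ)/def2-SVP in the gas phase. For enthalpy I get a barrier that comes to 31.4 kcal/mol above the reactant at its lowest located minimum, in enthalpy at ωB97M-V/def2-TZVP//B3LYP-D3(BJ)/def2-SVP in the gas phase. Free energy brings a barrier that comes to 35.6 kcal/mol above the reactant at its lowest located minimum, in free energy (harmonic, 1 atm) at ωB97M-V/def2-TZVP//B3LYP-D3(BJ)/def2-SVP in the gas phase. The Grimme treatment of low modes brings a barrier that comes to 34.7 kcal/mol above the reactant at its lowest located minimum, in free energy (low modes after Grimme, 1 atm) at ωB97M-V/def2-TZVP//B3LYP-D3(BJ)/def2-SVP in the gas phase. Switching the standard state brings a barrier that comes to 34.7 kcal/mol above the reactant at its lowest located minimum, in free energy (low modes after Grimme, 1 M) at ωB97M-V/def2-TZVP//B3LYP-D3(BJ)/def2-SVP in the gas phase.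

Where does my count start? So far it starts at the reactant's lowest minimum. The minimum at the reactant end of the path is a starting point of its own. From that point I write down a barrier that comes to 28.0 kcal/mol above the minimum at the reactant end of the path, in electronic energy at ωB97M-V/def2-TZVP//B3LYP-D3(BJ)/def2-SVP in the gas phase.

Now I turn to where the step leads. The step has a reaction energy that comes to -36.1 kcal/mol between the reactant and the product, each at its lowest located minimum, in electronic energy at ωB97M-V/def2-TZVP//B3LYP-D3(BJ)/def2-SVP in the gas phase. The blind forecast of -38.0 kcal/mol for the reaction energy in electronic energy between the reactant and the product, each at its lowest located minimum at ωB97M-V/def2-TZVP//B3LYP-D3(BJ)/def2-SVP in the gas phase came out 1.9 kcal/mol too low, which counts as a hit. The path has a reaction energy that comes to -35.2 kcal/mol between the minima at the two ends of the path, in electronic energy at ωB97M-V/def2-TZVP//B3LYP-D3(BJ)/def2-SVP in the gas phase. I also note a reaction energy that comes to -28.7 kcal/mol between the minima at the two ends of the path, in electronic energy at B3LYP-D3(BJ)/def2-SVP in the gas phase.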